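On seeing `COC(=O)[N:7]=[N+:1]=[N-:4].CCCC[C:8]#[CH:2]>>CCCC[c:8]1[n:4][n:1][n:7](C(=O)OC)[cH:2]1`, the forecaster thought of the ester group on N7 straight away. As drawn, from left to right, this step is a 1,3-dipolar cycloaddition of an azide to an alkyne. Partner A is `COC(=O)[N:7]=[N+:1]=[N-:4]`, which bears N1, N4 and N7, and partner B is `[CH:2]#[C:8]CCCC`, which bears C2 and C8.

Reading the drawing: partner A is a chain of three nitrogens, with N1 between N7 and N4, and the ester group hangs on N7. In partner B, C2 is the terminal carbon and still bears its hydrogen, while C8 bears the butyl chain. N7-C2 and N4-C8 are the two bonds that form. The product ring has five atoms, three nitrogens and two carbons, and it keeps both the ester group and the butyl chain as substituents.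

Back to the forecast. The forecaster reasoned that the ester group would pull electron density out of the azide and lower its empty orbital. The butyl group on C8 was thought to be a weak donor that would raise the filled orbital of the alkyne. The forecaster argued that this pairing should bring the barrier below that of a simple alkyl azide with an unactivated alkyne. Bending the azide and the alkyne out of linearity would remain a large intrinsic cost. Tightening the two partners out of the complex would have to be paid for in free energy as well. The forecaster concluded with one figure for the climb from the complex.

For the geometry, the forecaster mistook N4 for the more nucleophilic end of the dipole, which in an azide is the substituted nitrogen, here N7. C8 was thought to be the more electrophilic end of the alkyne once polarized by the butyl group. N4-C8 should then be the shorter forming distance. N7-C2 should stay the longer one because the lone pair on the ester-bearing nitrogen would be delocalized into the carbonyl. Both distances were expected to lie beyond a full bond yet clearly in the bonding range. The forecaster judged that the forming bonds would stand about midway between van der Waals contact and their final length. The ring would not yet have gained its stabilization, and the transition state was expected to be central.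

Now the calculation. The setting, unless another is named: free energy (harmonic, 1 atm), ωB97M-V/def2-TZVP//B3LYP-D3(BJ)/def2-SVP, the gas phase, with a barrier measured from the complex of the two partners. On the frontier orbitals, the gap from the HOMO of partner A to the LUMO of partner B at B3LYP-D3(BJ)/def2-SVP, 9.1 eV, is larger than the gap from the HOMO of partner B to the LUMO of partner A at B3LYP-D3(BJ)/def2-SVP, 5.8 eV. One pair of levels is the HOMO of partner B at -7.3 eV at B3LYP-D3(BJ)/def2-SVP and the LUMO of partner A at -1.5 eV at B3LYP-D3(BJ)/def2-SVP.

Then the path itself. The path has a single stage. Its saddle point carries a single imaginary frequency of 353i cm-1. Of the stretching of the two forming bonds in the imaginary mode, N7-C2 makes up 30%.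

Next, the height of that saddle point. The calculation gives a barrier of 27.0 kcal/mol above the complex of the two partners, in free energy (harmonic, 1 atm) at ωB97M-V/def2-TZVP//B3LYP-D3(BJ)/def2-SVP in the gas phase. The blind forecast of 26.0 kcal/mol for the barrier in free energy (harmonic, 1 atm) above the complex of the two partners at ωB97M-V/def2-TZVP//B3LYP-D3(BJ)/def2-SVP in the gas phase was 1.0 kcal/mol too low, which counts as a hit. Next comes a reaction energy that comes to -53.7 kcal/mol between the minima at the two ends of the path, in free energy (harmonic, 1 atm) at ωB97M-V/def2-TZVP//B3LYP-D3(BJ)/def2-SVP in the gas phase.

Now the ring-closing distances. The optimised structure has an N7-C2 distance of 2.20 Å at the transition state. The forecast of 2.35 Å for N7-C2 was 0.15 Å too long, which counts as a hit. The other new bond stands at an N4-C8 distance of 2.16 Å. The forecast of 2.20 Å for N4-C8 was 0.04 Å too long, which counts as a hit. N4-C8 at the transition state, 2.16 Å, is shorter than N7-C2, 2.20 Å. The product has an N7-C2 distance of 1.37 Å at the product end of the path and an N4-C8 distance of 1.38 Å.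

Charges and bond orders next. Charges are IAO charges and bond orders are Wiberg bond orders in the IAO basis, at B3LYP-D3(BJ)/def2-SVP. Partner A has taken up 0.08 e of charge at the transition state, and partner B has given up 0.08 e of charge at the transition state. The charge runs from -0.29 e on N7 at the reactant end of the path to -0.22 e on N7 at the transition state. On its new partner atom the values are -0.26 e on C2 at the reactant end of the path and -0.18 e on C2 at the transition state.

For the bonds in the making, the bond order of N7-C2 at the transition state, 0.26, and that of N4-C8, 0.30, are about the same. The two bonds of the old frames stand at a bond order of 2.16 for N1-N4 at the transition state and a bond order of 2.52 for C2-C8. N7-C2 has made 22% of its change in bond order, and N4-C8 has made 24% of its change in bond order. The two forming bonds have made 23% of their change in bond order on average. N4-C8 and N7-C2 are about equally far along at the transition state. The blind forecast that the transition state would be central does not hold: the transition state is early.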